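In `C/[CH:1]=[CH:7]/[CH:8]=[CH2:3].C/[N:4]=[CH:2]/C1CC1>>C[C@H:1]1[CH:7]=[CH:8][CH2:3][N:4](C)[C@@H:2]1C1CC1`, the bonds to be made are C1-C2 and C3-N4, and none has to be broken outright. C1 and C3 are the two ends of the diene `[CH2:3]=[CH:8]/[CH:7]=[CH:1]/C`, and C1 carries a methyl group. C2 and N4 are the doubly bonded atoms of the partner `C/[N:4]=[CH:2]/C1CC1`, where C2 carries the cyclopropyl group and N4 a methyl group. As drawn, C2-N4 drops to a single bond. C1-C7 drops to a single bond, C8-C3 drops to a single bond, and C7-C8 rises to a double bond. C1, C7, C8, C3, N4 and C2 are then all members of one ring in the product `C[C@H]1C=CCN(C)[C@@H]1C1CC1`. The step drawn here, read from left to right, is a hetero-Diels-Alder reaction of a diene with a heterodienophile.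

The saddle point of this step is exo, with the cyclopropyl group as reference group, and its reacting atoms form a ring of six atoms. It was located, along with the minima on both sides, at B3LYP-D3(BJ)/def2-SVP; every other level below is a single point on those geometries. How high is the barrier at that level, what does the reaction energy come to, and what do the other levels give for this one saddle point?

What follows is electronic energy at B3LYP-D3(BJ)/def2-SVP in the gas phase, with each barrier counted from the separated molecules, wherever nothing else is named. The saddle point carries a barrier of 19.7 kcal/mol above the separated molecules, in electronic energy at B3LYP-D3(BJ)/def2-SVP in the gas phase. For the whole step the calculation finds a reaction energy that comes to -29.6 kcal/mol between the separate, relaxed molecules of the two sides, in electronic energy at B3LYP-D3(BJ)/def2-SVP in the gas phase.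

The first single point keeps the basis set and takes the dispersion term out of the functional. Here the saddle point carries a barrier of 31.0 kcal/mol above the separated molecules, in electronic energy at B3LYP/def2-SVP//B3LYP-D3(BJ)/def2-SVP in the gas phase. The step comes out with a reaction energy that comes to -19.0 kcal/mol between the separate, relaxed molecules of the two sides, in electronic energy at B3LYP/def2-SVP//B3LYP-D3(BJ)/def2-SVP in the gas phase. In electronic energy in the gas phase, the change from B3LYP-D3(BJ)/def2-SVP to B3LYP/def2-SVP//B3LYP-D3(BJ)/def2-SVP raises the barrier, counted from the separated molecules, by 11.3 kcal/mol.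

The next single point keeps the dispersion term in the functional and changes the basis set. The saddle point now carries a barrier of 19.7 kcal/mol above the separated molecules, in electronic energy at B3LYP-D3(BJ)/6-31G(d)//B3LYP-D3(BJ)/def2-SVP in the gas phase. The step comes out with a reaction energy that comes to -28.0 kcal/mol between the separate, relaxed molecules of the two sides, in electronic energy at B3LYP-D3(BJ)/6-31G(d)//B3LYP-D3(BJ)/def2-SVP in the gas phase. In electronic energy in the gas phase, the change from B3LYP-D3(BJ)/def2-SVP to B3LYP-D3(BJ)/6-31G(d)//B3LYP-D3(BJ)/def2-SVP moves the barrier, counted from the separated molecules, by 0.0 kcal/mol: the two values count as about the same.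

The remaining level has another functional and another basis set. What barrier, what reaction energy and what shift belong to it? The saddle point carries a barrier of 24.6 kcal/mol above the separated molecules, in electronic energy at ωB97X-D/6-311+G(d,p)//B3LYP-D3(BJ)/def2-SVP in the gas phase. The step comes out with a reaction energy that comes to -32.1 kcal/mol between the separate, relaxed molecules of the two sides, in electronic energy at ωB97X-D/6-311+G(d,p)//B3LYP-D3(BJ)/def2-SVP in the gas phase. In electronic energy in the gas phase, the change from B3LYP-D3(BJ)/def2-SVP to ωB97X-D/6-311+G(d,p)//B3LYP-D3(BJ)/def2-SVP raises the barrier, counted from the separated molecules, by 4.9 kcal/mol.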